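Question: what barrier does the step from `C#C[C:7](O)([OH:1])[O:6]C` and `[CH:3]#[CH:8]` to `C#CC(=O)O` and `C=COC` have, and what number does each level of theory give for it?

Six atoms make up the ring at the saddle point: H1, O1, C7, O6, C8 and C3. Around this ring, C3-H1 and C8-O6 form, while H1-O1 and O6-C7 break. C7-O1 rises to a double bond, and the carbon that held three oxygens in `C#CC(O)(O)OC` ends as the acid carbon of `C#CC(=O)O`. C8-C3 is drawn as a triple bond in `C#C` and as a double bond in `C=COC`.

The saddle point and the minima on both sides were optimised at B3LYP-D3(BJ)/def2-SVP, and the other three levels are single points on those structures. Two things are open. What barrier and what reaction energy belong to the level of the optimisation? What do the other levels give for the same two quantities, and how large is each shift?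

For the energies, the level is B3LYP-D3(BJ)/def2-SVP in the gas phase and the energies are given in electronic energy, unless something else is named; a barrier is counted from the separated molecules. The calculation finds a 29.0 kcal/mol barrier in electronic energy above the separated molecules at B3LYP-D3(BJ)/def2-SVP in the gas phase. For the step as a whole, it finds a -44.1 kcal/mol reaction energy in electronic energy between the separate, relaxed molecules of the two sides at B3LYP-D3(BJ)/def2-SVP in the gas phase.

The next level keeps the basis set of the optimisation. Its single points yield a 34.2 kcal/mol barrier in electronic energy above the separated molecules at B3LYP/def2-SVP//B3LYP-D3(BJ)/def2-SVP in the gas phase. The step has a -45.0 kcal/mol reaction energy in electronic energy between the separate, relaxed molecules of the two sides at B3LYP/def2-SVP//B3LYP-D3(BJ)/def2-SVP in the gas phase. Going from B3LYP-D3(BJ)/def2-SVP to B3LYP/def2-SVP//B3LYP-D3(BJ)/def2-SVP, in electronic energy in the gas phase, raises the barrier, counted from the separated molecules, by 5.2 kcal/mol.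

Then the basis set changes as well, with M06-2X/def2-TZVP. What does this level give for the same saddle point? The single points yield a 38.8 kcal/mol barrier in electronic energy above the separated molecules at M06-2X/def2-TZVP//B3LYP-D3(BJ)/def2-SVP in the gas phase. For the step as a whole, they yield a -35.3 kcal/mol reaction energy in electronic energy between the separate, relaxed molecules of the two sides at M06-2X/def2-TZVP//B3LYP-D3(BJ)/def2-SVP in the gas phase. Going from B3LYP-D3(BJ)/def2-SVP to M06-2X/def2-TZVP//B3LYP-D3(BJ)/def2-SVP, in electronic energy in the gas phase, raises the barrier, counted from the separated molecules, by 9.8 kcal/mol.

The remaining level stays on the basis set of the level before it. Here the saddle point comes with a 36.6 kcal/mol barrier in electronic energy above the separated molecules at ωB97M-V/def2-TZVP//B3LYP-D3(BJ)/def2-SVP in the gas phase. The step has a -37.1 kcal/mol reaction energy in electronic energy between the separate, relaxed molecules of the two sides at ωB97M-V/def2-TZVP//B3LYP-D3(BJ)/def2-SVP in the gas phase. Going from B3LYP-D3(BJ)/def2-SVP to ωB97M-V/def2-TZVP//B3LYP-D3(BJ)/def2-SVP, in electronic energy in the gas phase, raises the barrier, counted from the separated molecules, by 7.6 kcal/mol.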